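Which bonds have to be made and broken in `Br[C:7]#[N+:5][O-:4].FC(F)(F)[CH:9]=[O:3]>>FC(F)(F)[C@H:9]1[O:4][N:5]=[C:7](Br)[O:3]1`, and how far does its barrier depend on the kind of calculation?

As drawn, from left to right, this step is a 1,3-dipolar cycloaddition of a nitrile oxide to a carbonyl group.

Two bonds have to be made, C7-O3 and O4-C9, and none breaks outright as drawn. The remaining changes that the drawings show are changes of order: C7-N5 drops to a double bond, and O3-C9 drops to a single bond.

Let us take the two molecules one at a time. The nitrile oxide `[O-:4][N+:5]#[C:7]Br` is a chain: bromine on C7, C7 joined by a triple bond to N5, and N5 joined by a single bond to O4. N5 carries a formal positive charge and O4 a formal negative charge. The aldehyde `[O:3]=[CH:9]C(F)(F)F` has C9 joined by a double bond to O3, and C9 also carries one hydrogen and the trifluoromethyl group.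

Each end of the chain now needs its partner atom. O4, the negatively charged end, goes to C9, and C7, the end that bears bromine, goes to O3. That makes C7, N5 and O4 from one molecule and C9 and O3 from the other the reacting atoms, and at the saddle point they form a ring of five atoms.

What is new in the product `FC(F)(F)[C@H:9]1[O:4][N:5]=[C:7](Br)[O:3]1` is its five-membered ring, and the formal charges are gone. C7 keeps its bromine and now bears O3 as well. C9 keeps its hydrogen and trifluoromethyl group and now bears O4, and it is drawn with one configuration.

Counted from the separated molecules: electronic energies, gas phase, geometries from B3LYP-D3(BJ)/def2-SVP throughout. 9.2 kcal/mol at M06-2X/def2-TZVP, 6.3 kcal/mol at ωB97M-V/def2-TZVP: this step's barrier moves by -2.9 kcal/mol between the two. Eight of ten of the 42 steps of its class computed alike show a move between -3.6 kcal/mol and -2.8 kcal/mol, with a median of -3.3 kcal/mol: this step lies inside that span. The barrier at M06-2X/def2-TZVP with the class's median added came within 0.5 kcal/mol of the barrier at ωB97M-V/def2-TZVP in eight of ten or more of these steps: allow for as much on a next step of the class. For this step too the sum came within the allowance: 5.9 kcal/mol, 0.4 kcal/mol from its barrier at ωB97M-V/def2-TZVP; taken as it is, the barrier at M06-2X/def2-TZVP misses that at ωB97M-V/def2-TZVP by 2.9 kcal/mol; this step is itself among the 42 steps counted.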